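What does it take to get from the left side to the right side of `CCC(=O)[N-:5][N+:1](C)=[CH2:9].c1csc([C:8]#[CH:2])c1>>CCC(=O)[N:5]1[N:1](C)[CH2:9][CH:2]=[C:8]1c1cccs1`?

As drawn, from left to right, this step is a 1,3-dipolar cycloaddition of an azomethine imine to an alkyne.

Two bonds have to be made, C9-C2 and N5-C8, and no bond has to break outright. Among the bonds already present, C9-N1 drops to a single bond, and the triple bond C2-C8 ends as a double bond.

Now look at each partner in turn. The left-hand molecule is built on a chain of three atoms: C9, N1 and N5. C9 is a methylene end, drawn with a double bond to N1. N1 carries a formal positive charge and a methyl group, and a single bond joins it to N5. N5 carries a formal negative charge and a propanoyl group, whose carbonyl carbon is bonded directly to N5.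

The right-hand molecule is an alkyne with two distinct ends. C2 is the terminal carbon and bears one hydrogen. C8 bears a thiophene ring, attached through the ring carbon next to sulfur.

What is new in the product is a five-membered ring made of N5, N1, C9, C2 and C8, and both of its nitrogens are now formally neutral. In that ring the acylated nitrogen N5 is bonded to C8, the carbon bearing the thiophene ring, while the methylene carbon C9 is bonded to C2, the carbon bearing the hydrogen.

One level throughout, B3LYP-D3(BJ)/def2-SVP, geometries and harmonic frequencies included; 298.15 K, ideal gases at 1 atm each; in this class two molecules meet at the saddle point; each barrier is taken from the separated molecules. Three terms lead from the electronic barrier to the free energy of activation: zero-point energy, thermal enthalpy, and minus the temperature times the entropy, each as a change. In electronic energy the barrier is 5.0 kcal/mol, in free energy 18.6 kcal/mol: this step's correction comes to +13.6 kcal/mol. Two molecules become one unit at the saddle point, so free motion turns into vibration: the entropy term alone comes to +13.2 kcal/mol. +13.2 kcal/mol is the median correction over 65 of the class's steps, and +11.8 kcal/mol to +15.0 kcal/mol holds four in five of them; the step told here lies inside that range. A margin of 1.8 kcal/mol around the electronic barrier plus 13.2 kcal/mol took in at least four in five of these steps: keep it for a further step. The rule's answer for this step is 18.2 kcal/mol, the calculated barrier 18.6 kcal/mol; they part by 0.4 kcal/mol: inside the margin. This step's electronic barrier is better taken from ωB97M-V/def2-TZVP, which on the same geometries gives 12.0 kcal/mol.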